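What could the forecaster see, and what was hidden from it? It had the two structures, `C/C(=C/N)CN=C=O` and `CC12CN1C(=O)C2N`, the list of bonds that change, the method and the medium. It had no energy, no distance and no bond order. The labelled reaction is `C/[C:9](C[N:7]=[C:5]=O)=[CH:8]/N>>C[C:9]12C[N:7]1[C:5](=O)[CH:8]2N`.

What do the drawings alone say? C9 carries a methyl group and a methylene group, and that methylene group leads on to N7. C8 carries the amino group. C5 is the carbon of the isocyanate group, joined to N7 and to oxygen. In the product C8-C5 forms and C9-N7 forms. C9, C8, C5 and N7 then make a ring of four atoms, while C9, N7 and the methylene carbon make a ring of three atoms, and the two rings share the new bond between C9 and N7. C9-C8 drops to a single bond, and N7-C5 drops to a single bond.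

How did the forecaster go on from there? The forecaster reasoned that the amino group on C8 could not assist the attack on C5 in the usual way. It reasoned that a product made of two small fused rings should lie well above the reactant. It expected a large barrier on these grounds, and it expected a late transition state with both new bonds already fairly short. The forecaster thought that C8-C5 should be somewhat the more advanced of the two, since it judged the isocyanate carbon to be the more accessible electrophile.

What has to be known to begin with? The geometry of the saddle point. The calculation gives 1.69 Å for C8-C5 and 2.09 Å for C9-N7 at the transition state, with a single imaginary frequency of 538i cm-1. At the far end of the path stand a C8-C5 distance of 1.55 Å at the product end of the path and a C9-N7 distance of 1.53 Å.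

How far along is each bond? A convention is needed here: charges are IAO charges and bond orders are Wiberg bond orders in the IAO basis, at B3LYP-D3(BJ)/def2-SVP. By that measure, C8-C5 has covered 75% of the way to its product bond order at the transition state, and C9-N7 has covered 31% of the way to its product bond order. For the pair as a whole, the two forming bonds have made 53% of their change in bond order on average. On the course of the path, the path has a single stage, and along the path C8-C5 changes before C9-N7.

How high is the climb? Another convention is needed: what follows is electronic energy at ωB97M-V/def2-TZVP on geometries from B3LYP-D3(BJ)/def2-SVP in the gas phase wherever nothing else is named, with each barrier counted from the minimum at the reactant end of the path. The calculation gives a barrier of 55.2 kcal/mol in electronic energy above the minimum at the reactant end of the path at ωB97M-V/def2-TZVP//B3LYP-D3(BJ)/def2-SVP in the gas phase. Across the whole step it gives a reaction energy of 28.4 kcal/mol in electronic energy between the minima at the two ends of the path at ωB97M-V/def2-TZVP//B3LYP-D3(BJ)/def2-SVP in the gas phase.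

What became of each guess? On the height: the blind forecast of 50.0 kcal/mol for the barrier in electronic energy above the minimum at the reactant end of the path at ωB97M-V/def2-TZVP//B3LYP-D3(BJ)/def2-SVP in the gas phase came out 5.2 kcal/mol too low. On the carbon-carbon distance: the blind forecast of 1.95 Å for C8-C5 at the transition state came out 0.26 Å too long. On the carbon-nitrogen distance: the forecast of 2.05 Å for C9-N7 came out 0.04 Å too short, which counts as a hit. On the place of the saddle point along the path: the blind forecast that the transition state would be late does not hold: the saddle point is central.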